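`Cl/[CH:8]=[CH:7]\[CH:9]=[CH2:2].O=C[CH:5]=[CH2:6]`

The ring of atoms where the bonds change has six members: C2, C9, C7 and C8 from one molecule, C5 and C6 from the other. As drawn: `Cl/[CH:8]=[CH:7]\[CH:9]=[CH2:2].O=C[CH:5]=[CH2:6]>>O=C[C@@H:5]1[CH2:2][CH:9]=[CH:7][C@H:8](Cl)[CH2:6]1`. One molecule is an open-chain diene with double bonds C2-C9 and C7-C8. C2 is a bare methylene end, and C8 carries the chlorine, cis to C9 across its double bond. The other molecule is acrolein, with a double bond C5-C6, the formyl group on C5 and a bare methylene end at C6. This is the exo path, s-cis at the carbonyl group on C5. C2-C5 forms between the methylene end of the diene and the formyl-bearing carbon, and C8-C6 forms between the chlorine-bearing carbon and the methylene end of acrolein. C2-C9, C7-C8 and C5-C6 drop to single bonds, and C9-C7 rises to a double bond. The product has a new ring of six carbons, with C8 bearing the chlorine, C5 the formyl group, and C6 between them.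

A card (the numbers of one class's reactions, counted together) of this reaction's class rests on 50 reactions that we have computed ourselves; each is, as drawn, a Diels-Alder reaction; all of them pair itaconic anhydride or a monosubstituted alkene with a 1-substituted or 2-substituted open-chain diene, or a 1,1-disubstituted alkene with a 2-substituted one; for each the path counted is the one that puts the dienophile's carbonyl group on its double bond exo (away from the diene's inner carbons) and places the carbon that bears it 1,3 to the diene's substituted carbon on the new ring. Energies are electronic energies at ωB97M-V/def2-TZVP//B3LYP-D3(BJ)/def2-SVP in the gas phase; a barrier counts from the separated molecules. With 16.7 kcal/mol as their median, eight of ten of the card's barriers fall between 15.3 kcal/mol and 22.0 kcal/mol. On its own members, one left out at a time, the card's estimate errs by 2.0 kcal/mol on the mean and stays within two kcal/mol for 72% of them. Without this reaction in the count the card's median, its estimate, is 16.7 kcal/mol. Computed for this reaction itself, the barrier is 25.7 kcal/mol. This reaction's barrier falls over the upper end of the span of eight of ten of the card's barriers. At 9.0 kcal/mol too low, the estimate's miss is larger than the card's mean error of 2.0 kcal/mol. The two forming bonds go by length on the card: the shorter of each reaction with the shorter ones, the longer with the longer; at the saddle point, eight of ten of the card's reactions show the shorter forming bond (C8-C6 here) at 2.05 Å to 2.13 Å; estimate 2.10 Å, calculation 2.13 Å; eight of ten of the card's reactions show the longer forming bond (C2-C5 here) at 2.39 Å to 2.50 Å; estimate 2.45 Å, calculation 2.47 Å.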